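`CC(=O)Oc1ccccc1-[n:5]1[n:9][n:7][c:2](C)[n:8]1>>CC(=O)Oc1ccccc1[N-:5][N+:8]#[C:2]C.[N:9]#[N:7]`

`C[c:2]1[n:7][n:9][n:5](-c2ccccc2[N+](=O)[O-])[n:8]1>>C[C:2]#[N+:8][N-:5]c1ccccc1[N+](=O)[O-].[N:7]#[N:9]`

Taken from left to right as drawn, the one reaction is a loss of dinitrogen from a 2-substituted tetrazole to a nitrile imine and so is the other.

Both the acetoxy member and the nitro member begin from one tetrazole skeleton: a five-membered ring of four nitrogen atoms, N5, N9, N7 and N8, and one carbon atom, C2. C2 bears a methyl group, and N5 bears a benzene ring. In each member the left-hand side is this one molecule, and the right-hand side is two molecules. One is dinitrogen, built from N7 and N9. The other is an open chain in which the methyl-bearing C2 is joined to N8, N8 to N5, and N5 to the benzene ring, with a formal positive charge on N8 and a formal negative charge on N5. For both members the drawing shows two bonds broken, C2-N7 and N5-N9, and the five-membered ring is gone. The right-hand side has two triple bonds that the left-hand side lacks: C2-N8 in the chain and N9-N7 in dinitrogen. The one changed group stands on the benzene ring, on the carbon next to the ring carbon bonded to N5. In the acetoxy member it is an acetoxy group, joined to the ring through an oxygen atom; in the nitro member it is a nitro group, joined through its nitrogen atom. On each side of each reaction the group lies further off: on none of the atoms N5, N9, N7, C2 or N8, and on no atom bonded to one of them.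

The four reaction energies are electronic energies, computed for the gas phase; two reaction energies within 1.0 kcal/mol of each other are too close to call; otherwise the more negative one is named as the lower; for both members the reaction energy is taken between the separate, relaxed molecules of the two sides, right-hand side less left-hand side; the same structures, those optimised at B3LYP-D3(BJ)/def2-SVP, are used at both levels. The acetoxy member has a reaction energy of 16.1 kcal/mol at M06-2X/def2-TZVP, the nitro member one of 9.8 kcal/mol; the two differ by 6.3 kcal/mol, with the nitro member the lower. For the reaction energy at ωB97M-V/def2-TZVP the calculation returns 20.7 kcal/mol for the acetoxy member and 15.5 kcal/mol for the nitro member; the nitro member's reaction energy is the lower of the two, by 5.2 kcal/mol. Subtracting the acetoxy member's reaction energy from the nitro member's gives the energy of a formal exchange: the nitro member's reaction forwards, the acetoxy member's backwards. As the level changes, the acetoxy member's reaction energy shifts by +4.6 kcal/mol, the nitro member's by +5.7 kcal/mol; the difference reads -6.3 kcal/mol at M06-2X/def2-TZVP and -5.2 kcal/mol at ωB97M-V/def2-TZVP and so changes by 1.1 kcal/mol. For this class the count runs over 46 pairs, which draw on 46 reactions: the median sizes are 3.4 kcal/mol for the shift of a reaction energy and 0.2 kcal/mol for the change of a difference; in eight pairs out of ten the change stays at 0.8 kcal/mol or less; a lower member is named at M06-2X/def2-TZVP in 28 pairs; at ωB97M-V/def2-TZVP that member stays lower in 24, gives way in none, and the call is too close in 4; this pair is part of that count. On a further pair from this class, the difference at ωB97M-V/def2-TZVP can be put equal to the one at M06-2X/def2-TZVP, a rule that is off by 0.8 kcal/mol or less eight times out of ten; of the 28 ranked pairs the ranking survives in 24; one reaction energy alone shifts by 3.4 kcal/mol in the median, at least double the 0.2 kcal/mol of a difference; the counts compare one setting with the other and give no verdict on either level. In this pair the difference changes by 1.1 kcal/mol, outside the rule's 0.8 kcal/mol; the nitro member stays the lower member, at M06-2X/def2-TZVP and at ωB97M-V/def2-TZVP.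

How often such an estimate holds was counted on some computed cases of the class; for further cases it may hold less often.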